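`C/[N:1]=[CH:3]/[N:9]1C[CH2:2]1`

Which bonds change in the following rearrangement of one molecule, and how high is its barrier? The ring of atoms in which the bonds change holds four reacting atoms at the saddle point, N1, C3, N9 and C2, and the step is `C/[N:1]=[CH:3]/[N:9]1C[CH2:2]1>>C[N:1]1[CH:3]=[N:9]C[CH2:2]1`. In this step, as in every member of its class, a carbon-nitrogen bond forms, a carbon-nitrogen bond breaks, a carbon-nitrogen single bond becomes a double bond and a carbon-nitrogen double bond becomes a single bond; the members are steps that start from one molecule, all from a public data set and recomputed here. For the class it counts which bonds change and which of them share an atom, nothing else in the molecule; no member has more than 9 non-hydrogen atoms.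

The reactant is an amidine, neutral as drawn, and the product is an isomer of it. Its central carbon, C3, bears one hydrogen and stands between two nitrogen atoms. N1 carries a methyl group and is joined to C3 by the double bond of the drawing. N9 is joined to C3 by a single bond and belongs to an aziridine ring, a three-membered ring of N9, C2 and one further methylene carbon. C2 is a methylene carbon, bonded to N9 and to that further ring carbon. The C2-N9 bond breaks, opening the aziridine ring, and the C2-N1 bond forms. C3-N9 rises to a double bond, and N1-C3 drops to a single bond. What is new in the product is a five-membered ring, in which N1 bears the methyl group, C3 and C2, and C2 is bonded to N1 in place of N9.

The two barriers told here count from the minimum at the reactant end of the path; in this class one molecule passes through the saddle point; all at B3LYP-D3(BJ)/def2-SVP in the gas phase, the geometries and harmonic frequencies too. A barrier with zero-point energy is the electronic barrier plus the change in the energy that vibrations retain at absolute zero. This step has an electronic barrier of 45.5 kcal/mol; with zero-point energy it stands at 43.5 kcal/mol: a correction of -2.0 kcal/mol. 76 steps counted for the class: a median correction of -2.2 kcal/mol, four in five between -3.1 kcal/mol and -1.5 kcal/mol; this step's correction lies inside that range. An estimate for a further step of the class: its electronic barrier with 2.2 kcal/mol taken off, give or take 0.9 kcal/mol; at least four counted steps in five bear that out. Here: 45.5 kcal/mol less 2.2 kcal/mol leaves 43.3 kcal/mol, against 43.5 kcal/mol computed: 0.2 kcal/mol apart, inside the margin.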